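Notes to self on the boat path of the allyl shift in `[CH2:11]=[CH:6][CH2:8][O:5][c:4]1[cH:7][cH:10][cH:3]cc1C#N`. What the forecaster could see: the two drawn structures, the list of bonds that change, the shape asked for, and the method. What it could not see: any energy, any length, any bond order from the calculation.

The drawn structures first. The reactant carries an allyl group on the ether oxygen O5, which sits on ring carbon C4. The cyano group stands on the ring carbon next to C4, on the other side from C7. In the product `[CH2:8]=[CH:6][CH2:11][C@@H:7]1[CH:10]=[CH:3]C=C(C#N)[C:4]1=[O:5]` the allyl group is attached to C7 through C11. So C7-C11 forms and O5-C8 breaks. C4-O5 rises to a double bond, and so does C8-C6, while C6-C11 drops to a single bond. The whole reaction with labels is `N#Cc1c[cH:3][cH:10][cH:7][c:4]1[O:5][CH2:8][CH:6]=[CH2:11]>>N#CC1=C[CH:3]=[CH:10][C@@H:7]([CH2:11][CH:6]=[CH2:8])[C:4]1=[O:5]`. Six of the labelled atoms make up the ring at the saddle point, in a boat shape.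

Now the forecast. The forecaster reasoned that the boat arrangement would cost extra through eclipsing and poorer overlap between the two termini. It reasoned that the cyano group would help the oxygen side of the breaking bond, and that it would also make C7 a poorer nucleophile. The forecaster concluded that these two effects should largely cancel. The forecaster judged that giving up the benzene ring's cyclic conjugation would be the main cost of the barrier. For the geometry it expected a stretched carbon-oxygen bond and a still long carbon-carbon bond. The forecaster thought that breaking would run somewhat ahead of forming, because the oxygen lone pairs should support partial cleavage. The forecaster pictured both partial bonds roughly midway between bonded and nonbonded, so it expected a central transition state.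

On to the calculation, geometry before energy. As a reference for the new bond, the optimised product has C7-C11 measuring 1.57 Å at the product end of the path. The saddle point shows C7-C11 measuring 2.27 Å at the transition state. The forecast of 2.15 Å for C7-C11 was 0.12 Å too short, which counts as a hit. The ether bond starts with O5-C8 measuring 1.42 Å at the reactant end of the path, and the saddle point has O5-C8 measuring 2.26 Å at the transition state. For this bond, the forecast of 2.00 Å for O5-C8 was 0.26 Å too short.

How far have the two bonds come electronically? A convention to fix for what comes next: charges are IAO charges and bond orders are Wiberg bond orders in the IAO basis, at B3LYP-D3(BJ)/def2-SVP. The computed structure carries a bond order of 0.34 for C7-C11 at the transition state and a bond order of 0.21 for O5-C8. In terms of progress, C7-C11 has covered 37% of the way to its product bond order, and O5-C8 has covered 77% of the way to its product bond order. O5-C8 is further along than C7-C11 at the transition state. On average the two forming and breaking bonds stand at 57% of their change in bond order at the transition state. On where the saddle point lies, the blind forecast that the transition state would be central holds: the saddle point is central. Also worth noting for the path as a whole: the path runs in one stage.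

The oxygen charge is worth keeping beside this. The calculation puts -0.32 e on O5 at the reactant end of the path and -0.45 e on O5 at the transition state.

Energies come at the end. The convention: the level is ωB97M-V/def2-TZVP//B3LYP-D3(BJ)/def2-SVP in the gas phase and the energies are given in electronic energy, unless something else is named; a barrier is counted from the minimum at the reactant end of the path. The product side comes out with a reaction energy of 12.5 kcal/mol in electronic energy between the minima at the two ends of the path at ωB97M-V/def2-TZVP//B3LYP-D3(BJ)/def2-SVP in the gas phase. The climb to the boat saddle point is a barrier in electronic energy above the minimum at the reactant end of the path at ωB97M-V/def2-TZVP//B3LYP-D3(BJ)/def2-SVP in the gas phase that comes to 43.8 kcal/mol. The blind forecast of 37.0 kcal/mol for the barrier in electronic energy above the minimum at the reactant end of the path at ωB97M-V/def2-TZVP//B3LYP-D3(BJ)/def2-SVP in the gas phase was 6.8 kcal/mol too low.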